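What sits on the reacting atoms can be read off the drawing: `N1(Cc2ccc(cc2F)-c2cn(C)nc2)C(=O)[C@@](c2ccccc21)(C)[OH:4].C1CCN(C1)c1cc[n+:9](cc1)[C:7](C(C)C)=O.O=C(C)[O-:5]>>[C:7](=O)([O:4][C@]1(c2c(cccc2)N(Cc2ccc(-c3cnn(c3)C)cc2F)C1=O)C)C(C)C.O=C(C)[OH:5].[n:9]1ccc(N2CCCC2)cc1`. O4 is the hydroxyl oxygen, and H4 is its hydrogen. The ring carbon that bears O4 also bears a methyl group, and it stands next to the ring carbonyl and to a benzene ring. C7 is the carbonyl carbon of the isobutyryl group. It is bonded to N9, the ring nitrogen of the pyridinium ion, which carries the formal positive charge. A pyrrolidine nitrogen stands on the ring carbon opposite N9. O5 is an oxygen of the acetate and bears the formal negative charge.

Which bonds have to change? O4-C7 forms and H4-O5 forms, while C7-N9 breaks and O4-H4 breaks. In kind, the step is an acyl transfer from an acyl pyridinium ion to an alcohol, with a carboxylate taking the proton.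

What could be estimated from this alone? The forecaster saw the drawings, the bonds that change, the method and what was asked, but no number. The forecaster reasoned that the acyl pyridinium ion should be a very reactive electrophile. It thought that the electron-donating pyrrolidino group would temper this somewhat. It expected the neutralization of charge to favour the overall step strongly. The forecaster reasoned that the lactam carbonyl would lower the nucleophilicity of O4. It expected the tertiary oxygen and the branched group on C7 to hinder the encounter. It expected a barrier higher than for an unhindered alcohol, and it judged that the charge-driven activation should keep that barrier in check.

Next comes the shape of the saddle point. The forecaster reasoned that acetate should be strongly basic. It expected acetate to have taken H4 to a great extent at the transition state, since alkoxide character would drive the attack. It expected the new O4-C7 bond to be substantially formed but long at this very electrophilic carbon.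

A length at the saddle point needs something to stand beside. The breaking bonds appear as C7-N9 measuring 1.47 Å at the start of the path and O4-H4 measuring 1.01 Å at the path's reactant end. The forming bonds appear as O4-C7 measuring 1.35 Å at the product end of the path and H4-O5 measuring 0.98 Å at the path's product end.

And the saddle point itself? The optimised structure shows lengths of 1.93 Å for O4-C7 and 1.04 Å for H4-O5 and 1.54 Å for C7-N9 and 1.51 Å for O4-H4 at the transition state. The forecast of 1.80 Å for O4-C7 proved 0.13 Å too short. As for the proton, the forecast of 1.12 Å for H4-O5 proved 0.08 Å too long.

Distance is one measure. What bonding does each contact carry? GFN2-xTB supplied the bond orders, of Wiberg's kind. The forming bonds carry O4-C7 with a bond order of 0.36 at the saddle point and H4-O5 with a bond order of 0.68. The breaking bonds carry C7-N9 with a bond order of 0.80 and O4-H4 with a bond order of 0.16.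

What remains to be known is the height of the step. A neural network potential named OrbMol v2 gave both energies and geometries. The potential approximates ωB97M-V with def2-TZVPD. A small network taught on like steps at the potential's target DFT level adjusted the electronic energies and left the geometries unchanged. Numbers mean gas-phase electronic energy, measured from the starting minimum; at the reactant end the molecules lie together as a single complex. The calculation puts the step at a 12.4 kcal/mol barrier. The blind forecast of 13.0 kcal/mol for the barrier lay 0.6 kcal/mol too high. A single arrangement and conformer of the partners was followed, and a lower one may exist.

And what does the whole step release or cost? The answer is a -12.8 kcal/mol reaction energy between the two end minima, the products staying together as one complex. Electronic energies contain no zero-point energy, and a hydrogen moves in this step. At the end of this path the pyridine has left the carbon; a shallow tetrahedral adduct on the way is not ruled out at the reference level.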